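Four bonds are at stake in `C[N@H+:3](c1ccccc1)[BH3-:5].O=[C:6]=[O:7]>>C[N:3](c1ccccc1)[BH2:5].O=[CH:6][OH:7]`: H3-O7 and H5-C6 form, H3-N3 and B5-H5 break.

As drawn, from left to right, this step is a transfer of two hydrogens from an amine borane to carbon dioxide.

What can the drawing alone tell us? H3 leaves N3 and ends on O7, and H5 leaves B5 and ends on C6. Both hydrogens land on the one carbon dioxide molecule, and C6-O7 drops to a single bond. The drawing gives no energy, and a sceptic wants to know what any barrier for this step rests on. The saddle point and the minima on both sides were optimised at B3LYP-D3(BJ)/def2-SVP, and every other level here is a single point on those geometries. Three things have to be known. How high is the barrier at each level? By how much does each level differ from the geometry's own? What does the reaction energy come to?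

One convention has to be fixed before any energy appears: what follows is electronic energy at B3LYP-D3(BJ)/def2-SVP in the gas phase, with each barrier counted from the separated molecules, wherever nothing else is named.

The shifts come first. What does the opening single-point level do to the barrier? With B3LYP-D3(BJ)/def2-SVP as the reference, M06-2X/6-311+G(d,p)//B3LYP-D3(BJ)/def2-SVP gives a barrier, counted from the separated molecules, that is 5.0 kcal/mol higher, in electronic energy in the gas phase. Next comes the level that exchanges the basis set of the one just named. With B3LYP-D3(BJ)/def2-SVP as the reference, M06-2X/def2-TZVP//B3LYP-D3(BJ)/def2-SVP gives a barrier, counted from the separated molecules, that is 6.3 kcal/mol higher, in electronic energy in the gas phase. The last level to test shares its basis set with the geometry's own level. With B3LYP-D3(BJ)/def2-SVP as the reference, PBE0-D3(BJ)/def2-SVP//B3LYP-D3(BJ)/def2-SVP gives a barrier, counted from the separated molecules, that is 1.5 kcal/mol lower, in electronic energy in the gas phase.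

Now the barriers themselves, in the same order, with the geometry's own level at the head. There the saddle point carries a 15.2 kcal/mol barrier at B3LYP-D3(BJ)/def2-SVP in the gas phase, in electronic energy, above the separated molecules. The opening single point gives a 20.2 kcal/mol barrier at M06-2X/6-311+G(d,p)//B3LYP-D3(BJ)/def2-SVP in the gas phase, in electronic energy, above the separated molecules. The level with the exchanged basis set gives a 21.5 kcal/mol barrier at M06-2X/def2-TZVP//B3LYP-D3(BJ)/def2-SVP in the gas phase, in electronic energy, above the separated molecules. The last one yields a 13.7 kcal/mol barrier at PBE0-D3(BJ)/def2-SVP//B3LYP-D3(BJ)/def2-SVP in the gas phase, in electronic energy, above the separated molecules.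

What remains open is the energy of the whole step, products against reactants, and the sceptic asks for it level by level. The geometry's own level has a -2.2 kcal/mol reaction energy at B3LYP-D3(BJ)/def2-SVP in the gas phase, in electronic energy, between the separate, relaxed molecules of the two sides. The single points then bring a -3.8 kcal/mol reaction energy at M06-2X/6-311+G(d,p)//B3LYP-D3(BJ)/def2-SVP in the gas phase, in electronic energy, between the separate, relaxed molecules of the two sides. Beside it stands a -3.2 kcal/mol reaction energy at M06-2X/def2-TZVP//B3LYP-D3(BJ)/def2-SVP in the gas phase, in electronic energy, between the separate, relaxed molecules of the two sides. The calculation closes with a -1.9 kcal/mol reaction energy at PBE0-D3(BJ)/def2-SVP//B3LYP-D3(BJ)/def2-SVP in the gas phase, in electronic energy, between the separate, relaxed molecules of the two sides.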